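The step as drawn is `CC[N+:4](=[CH2:5])[C-:8](C#N)[C:6](CC(C)C)=[O:1]>>CC[N:4]1[CH2:5][O:1][C:6](CC(C)C)=[C:8]1C#N`, and the groups around the reacting atoms can be read off it: an ethyl group on N4, a cyano group on C8 and an isobutyl group on C6. As drawn, from left to right, this step is a ring closure of an acyl azomethine ylide to a 4-oxazoline.

The left side, `[CH2:5]=[N+:4](CC)[C-:8](C#N)[C:6](=[O:1])CC(C)C`, is a single open-chain molecule, neutral overall, that carries two formal charges: plus on N4 and minus on C8. N4 holds a double bond to the methylene end, C5. C6 is the carbonyl carbon, double-bonded to O1 and joined to the negatively charged C8 by a single bond. The right side, `CCN1COC(CC(C)C)=C1C#N`, is again a single molecule, now drawn with no formal charges, and it contains a five-membered ring.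

One new bond appears in the drawing: C5-O1 forms, joining the methylene carbon to the carbonyl oxygen, and this is the bond that closes the ring. N4-C5 drops to a single bond. C6-O1 also drops to a single bond, and O1 becomes the ring oxygen, with single bonds to C5 and C6. C8-C6 rises to a double bond. No pair of bonded atoms comes apart in the drawing: what disappears is the double-bond character of two links, along with both formal charges.

A reaction energy here is the product side's energy less the reactant side's, taken between the reactant and the product, each at its lowest located minimum; energies, geometries and harmonic frequencies alike come from B3LYP-D3(BJ)/def2-SVP, gas phase; in this class one molecule becomes another; free energies are for ideal gases at 298.15 K, each species at 1 atm; the entropy term of a correction is minus that temperature times the change of entropy, so a loss of entropy gives it a plus sign. The electronic reaction energy of this step, -3.2 kcal/mol, becomes -1.8 kcal/mol in free energy: the correction amounts to +1.4 kcal/mol. By itself the entropy term is +0.8 kcal/mol: no molecule is gained or lost, so almost none of the free motion becomes vibration, or vibration free motion; the rest of the correction, +0.6 kcal/mol, is zero-point energy and thermal enthalpy. Whatever the class, over 17,607 computed steps in which one molecule becomes another, the largest with 26 non-hydrogen atoms, the middle one of the corrections is +0.1 kcal/mol; four in five stay between -1.6 kcal/mol and +3.1 kcal/mol; where no class is known, the rule by the count of molecules adds nothing to the electronic reaction energy; keep a margin of 3.0 kcal/mol. Taken by itself, this class has 55 counted steps with a median correction of +1.3 kcal/mol, and +0.8 kcal/mol to +1.8 kcal/mol holds four in five; this step's own correction lies inside that range. On a further step of the class the estimate of the reaction energy in free energy is its electronic reaction energy plus 1.3 kcal/mol, with a margin of 0.5 kcal/mol (how far that range reaches from its median: at least four in five of the counted steps stay within that margin); neither margin says how accurate a reaction energy is at this level: each measures the spread of the correction. On this step the rule by the count of molecules adds nothing: -3.2 kcal/mol against -1.8 kcal/mol computed, 1.4 kcal/mol apart, inside the count's margin of 3.0 kcal/mol. The class's rule on this step: -3.2 kcal/mol plus 1.3 kcal/mol gives -1.9 kcal/mol, which lies 0.1 kcal/mol from the computed -1.8 kcal/mol, inside the class's margin of 0.5 kcal/mol; here the class's rule comes nearer.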